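`C[C@H:4](c1ccco1)[C:7](=O)[CH:6]=[N+:1]=[N-:2]`

Notes on this one, for later. C4-C6 has to form, C4-C7 and C6-N1 have to break, C7-C6 rises to a double bond, and N1-N2 rises to a triple bond. Start from the drawn reactant, `C[C@H:4](c1ccco1)[C:7](=O)[CH:6]=[N+:1]=[N-:2]`. C4 carries a methyl group, a hydrogen and a furan ring, and it is joined to the carbonyl carbon C7. C7 is joined to C6, which holds one hydrogen and the diazo unit: N1 with its formal plus charge, N2 with its formal minus charge. On the product side C4 is bonded to C6, C6 and C7 belong to the ketene `C[C@@H](C=C=O)c1ccco1`, and N1 and N2 have left as the nitrogen molecule `N#N`. The calculation has all of this in one step, through one saddle point.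

The saddle point and the minima on both sides were optimised at B3LYP-D3(BJ)/def2-SVP; PBE0-D3(BJ)/def2-SVP and ωB97X-D/def2-SVP are single points on those structures. Two things are open for me here. How high is this saddle point above the reactant? And what does going to another level do to that number, in which direction and by how much?

For all that follows, the level is B3LYP-D3(BJ)/def2-SVP in the gas phase and the energies are given in electronic energy, unless something else is named; a barrier is counted from the reactant at its lowest located minimum.

Shifts first, one level at a time. Set against B3LYP-D3(BJ)/def2-SVP, PBE0-D3(BJ)/def2-SVP//B3LYP-D3(BJ)/def2-SVP raises the barrier, counted from the reactant at its lowest located minimum, by 4.8 kcal/mol, both in electronic energy in the gas phase. Then the second single point on those same structures: set against B3LYP-D3(BJ)/def2-SVP, ωB97X-D/def2-SVP//B3LYP-D3(BJ)/def2-SVP raises the barrier, counted from the reactant at its lowest located minimum, by 2.5 kcal/mol, both in electronic energy in the gas phase.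

Now the barriers themselves, in the same order of levels: with the saddle point and the minima on both sides kept as optimised at B3LYP-D3(BJ)/def2-SVP, the barrier in electronic energy above the reactant at its lowest located minimum in the gas phase comes to 43.0 kcal/mol at B3LYP-D3(BJ)/def2-SVP, 47.9 kcal/mol at PBE0-D3(BJ)/def2-SVP and 45.6 kcal/mol at ωB97X-D/def2-SVP.

Last, the full step, from the diazo ketone to the ketene and the nitrogen molecule. For this the calculation arrives at a reaction energy in electronic energy between the separate, relaxed molecules of the two sides at B3LYP-D3(BJ)/def2-SVP in the gas phase that comes to -20.6 kcal/mol. Next in the same order stands a reaction energy in electronic energy between the separate, relaxed molecules of the two sides at PBE0-D3(BJ)/def2-SVP//B3LYP-D3(BJ)/def2-SVP in the gas phase that comes to -17.5 kcal/mol. And the third of the set is a reaction energy in electronic energy between the separate, relaxed molecules of the two sides at ωB97X-D/def2-SVP//B3LYP-D3(BJ)/def2-SVP in the gas phase that comes to -23.5 kcal/mol. Outside that comparison, ωB97M-V/def2-TZVP, which benchmarks usually find more accurate, gives this step a barrier of 35.1 kcal/mol and a reaction energy of -32.7 kcal/mol on the same geometries.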